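Before any number, what does the drawing alone settle? The reaction as drawn is `[CH:2]#[N+:5][CH2-:6].C[C:9](C)=[CH:1]C(=O)C(F)(F)F>>C[C:9]1(C)[CH2:6][N:5]=[CH:2][C@@H:1]1C(=O)C(F)(F)F`. In `[CH:2]#[N+:5][CH2-:6]`, C2 carries a hydrogen and is joined through N5 to the methylene end C6. In `C[C:9](C)=[CH:1]C(=O)C(F)(F)F`, C1 carries the trifluoroacetyl group and C9 carries two methyl groups. C2-C1 and C6-C9 are the two new bonds, C1-C9 drops to a single bond, and C2-N5 drops from a triple to a double bond. The drawn product, `CC1(C)CN=C[C@@H]1C(=O)C(F)(F)F`, has a five-membered ring.

The second member changes one thing: `[CH2-:6][N+:5]#[C:2]C` has a methyl group in place of the hydrogen on C2. That group therefore sits directly on an atom that gains a bond.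

What should such a group do to the barrier? The forecaster reasoned that a methyl on C2 would push electron density into the three-atom partner and help the attack. It reasoned that the same methyl would stabilise the starting molecule and demand extra distortion on the way to the transition state. It pictured the methyl getting in the way of the forming bond to C1. The forecaster concluded that these two effects would outweigh the donor effect. It guessed that the hydrogen member would have the lower barrier and that a gap of definite size would separate the two members.

First, the convention for the energies: unless the sentence names something else, read every energy as electronic energy at ωB97M-V/def2-TZVP on geometries from B3LYP-D3(BJ)/def2-SVP in the gas phase and every barrier as measured from the separated molecules. The blind forecast that the hydrogen member would have the lower barrier does not hold: the barrier in electronic energy above the separated molecules at ωB97M-V/def2-TZVP//B3LYP-D3(BJ)/def2-SVP in the gas phase for the methyl member, -0.6 kcal/mol, is lower than that for the hydrogen member, 4.2 kcal/mol. Now the size of the gap: the blind forecast of 1.5 kcal/mol for the gap by which the hydrogen member would lie below the other, both barriers taken in electronic energy above the separated molecules at ωB97M-V/def2-TZVP//B3LYP-D3(BJ)/def2-SVP in the gas phase, came out 6.3 kcal/mol too large. Going from hydrogen to methyl on C2, the barrier in electronic energy above the separated molecules at ωB97M-V/def2-TZVP//B3LYP-D3(BJ)/def2-SVP in the gas phase of the methyl member lies 4.8 kcal/mol below that of the hydrogen member.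

A barrier alone says nothing about the structure at its top, so what has to be known next is how each transition state is built. By bond order is meant the Wiberg bond order in the IAO basis, by charge the IAO charge, at B3LYP-D3(BJ)/def2-SVP. Where on the path does each one stand? The transition state is early in both members.

C2 is one end of the forming bond C2-C1. That bond and C6-C9 are the two to compare in each member. Which of them has come further? At the transition state of the hydrogen member, C6-C9 is further along than C2-C1, and at the transition state of the methyl member, C6-C9 is further along than C2-C1.

How evenly do the two bonds change, then? The synchronicity at the transition state of the methyl member, 0.56, is smaller than that at the transition state of the hydrogen member, 0.67. And what of the overall progress of the step? The two members are about the same in the mean share of their change in bond order that the two forming bonds have made, the charge on C1 and the charge on C9, all at the transition state.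

Does the change show on the atom that carries it? The charge on C2 at the transition state of the methyl member, 0.11 e, is more positive than that at the transition state of the hydrogen member, -0.07 e. And what happens at the far end of the three-atom partner? The charge on C6 at the transition state of the hydrogen member, -0.22 e, is more positive than that at the transition state of the methyl member, -0.25 e.

Where does the step end? The reaction energy in electronic energy between the separate, relaxed molecules of the two sides at ωB97M-V/def2-TZVP//B3LYP-D3(BJ)/def2-SVP in the gas phase for the hydrogen member, -69.5 kcal/mol, is higher than that for the methyl member, -72.9 kcal/mol.

One check remains: what do the two barriers look like with the method that supplied the geometries? The barrier in electronic energy above the separated molecules at B3LYP-D3(BJ)/def2-SVP in the gas phase for the hydrogen member, 0.5 kcal/mol, is higher than that for the methyl member, -4.8 kcal/mol.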